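The forecaster sees the two structures, the bonds that change, the level and the medium. It sees nothing of the calculation: no energy, no length, no bond order, no charge. So let us put on the board exactly what it has, and nothing more.

We write the step out in full: `C[C:4]([CH3:5])=[C:8](C)[C:6](c1ccoc1)=[O:7]>>C[C:4](=[CH2:5])/[C:8](C)=[C:6](/c1ccoc1)[OH:7]`.

Read it from the left. C4 bears two methyl groups, and one of them is C5, with H5 on it. C4 is double-bonded to C8. C8 bears a further methyl group and is joined to C6, the carbonyl carbon, which carries O7 and a furan ring. Let us trace the chain with a finger: C5, C4, C8, C6, O7. H5 starts on C5 at one end of that chain and finishes on O7 at the other end.

On the right-hand side, H5-O7 forms and H5-C5 breaks. C5-C4 rises to a double bond and C8-C6 rises to a double bond. C4-C8 drops to a single bond and C6-O7 drops to a single bond.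

The step drawn here, read from left to right, is a [1,5] sigmatropic shift of hydrogen from a methyl group, cis to the carbonyl group, to the oxygen of an enone or enal, giving a dienol.

What do we want from a drawing like this? We want the height of the climb, the place of the hydrogen at the top, and the look of the transition state.

The forecaster reasoned that the hydrogen would have to sit bridged between two atoms in a ring far from planar. It reasoned that no charge separation would help the hydrogen along. The forecaster thought that oxygen at one terminus would pull the moving hydrogen slightly toward protonic character, and that this would ease the climb somewhat compared with an all-carbon case. It expected a cost on the other side of the ledger, because it mistakenly thought that the enone would have to turn until the methyl groups on C4 and C8 came into contact, when in fact the C4-C8 double bond already fixes their spacing. The furan ring should also have to twist somewhat out of conjugation. The forecaster judged the dienol less stable than the ketone because a carbon-oxygen double bond gives way to a carbon-carbon double bond. It expected the furan ring and the extended conjugation to keep that gap mild. The forecaster concluded with one figure for the barrier in free energy. It pictured a central transition state with the hydrogen roughly midway between C5 and O7. It guessed one length for each of the two bonds to the hydrogen.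

Now we turn to the calculation, and one line goes on the board before any energy: what follows is free energy (harmonic, 1 atm) at ωB97X-D/def2-SVP on geometries from B3LYP-D3(BJ)/def2-SVP in the gas phase, with each barrier counted from the minimum at the reactant end of the path, wherever nothing else is named.

How high is the climb from the ketone? The calculation gives a barrier of 28.0 kcal/mol above the minimum at the reactant end of the path, in free energy (harmonic, 1 atm) at ωB97X-D/def2-SVP//B3LYP-D3(BJ)/def2-SVP in the gas phase. The blind forecast of 39.0 kcal/mol for the barrier in free energy (harmonic, 1 atm) above the minimum at the reactant end of the path at ωB97X-D/def2-SVP//B3LYP-D3(BJ)/def2-SVP in the gas phase turned out 11.0 kcal/mol too high.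

Between ketone and dienol stands a 13.0 kcal/mol reaction energy between the minima at the two ends of the path, in free energy (harmonic, 1 atm) at ωB97X-D/def2-SVP//B3LYP-D3(BJ)/def2-SVP in the gas phase.

Next comes the moving hydrogen, one of its bonds at a time, beginning with the one that breaks. The ketone has H5-C5 at 1.10 Å at the reactant end of the path. The optimised saddle point has H5-C5 at 1.37 Å at the transition state. The forecast of 1.40 Å for H5-C5 turned out 0.03 Å too long, which counts as a hit.

Now the oxygen side of the same saddle point, which shows H5-O7 at 1.24 Å. The forecast of 1.28 Å for H5-O7 turned out 0.04 Å too long, which counts as a hit. The dienol has H5-O7 at 0.97 Å at the product end of the path.

Lengths tell us where the hydrogen sits, and we still need a measure of electrons. The bond orders are of Wiberg's kind, in the IAO basis and the charges are IAO charges, at B3LYP-D3(BJ)/def2-SVP.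

Let us look at the three atoms around the moving hydrogen. The ketone carries 0.15 e on H5 at the reactant end of the path, -0.39 e on C5 and -0.43 e on O7. The saddle point carries 0.27 e on H5 at the transition state, -0.46 e on C5 and -0.46 e on O7.

How far has each bond come? The two bonds to hydrogen show a bond order of 0.42 for H5-O7 and a bond order of 0.44 for H5-C5. Along the chain we write a bond order of 1.36 for C5-C4 and a bond order of 1.33 for C8-C6. Beside them go a bond order of 1.37 for C4-C8 and a bond order of 1.36 for C6-O7.

As fractions of the whole change, H5-O7 stands at 51% of its change in bond order, and H5-C5 stands at 56% of its change in bond order. The two forming and breaking bonds have made 54% of their change in bond order on average. At the transition state, H5-C5 and H5-O7 are about equally far along. The step has a synchronicity of 0.96 at the transition state. The path has a single stage.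

The blind forecast that the transition state would be central holds: this is a central transition state.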